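Which bonds have to be made and broken, named by their atom labels, in `CC[SiH2:2][N:9](C)[C:8](C)=[O:3]>>CC[SiH2:2][O:3]/[C:8](C)=[N:9]/C`?

The step drawn here, read from left to right, is a 1,3-shift of a silyl group from nitrogen to oxygen.

Si2-O3 is the bond to make and Si2-N9 is the bond to break. Both bonds belong to one silicon atom, Si2. In the reactant, Si2 bears an ethyl group, two hydrogens and N9, which gives it four neighbours. The ethyl group and the two hydrogens stay on silicon on both sides of the arrow.

The reactant is an amide of acetic acid with silicon on its nitrogen. C8 carries a methyl group, a double bond to O3 and a single bond to N9. N9 has three neighbours: Si2, C8 and a methyl group. O3 is bonded to C8 alone and carries nothing else. Nitrogen and oxygen are each one bond from C8, so the three atoms N9, C8 and O3 form the chain that links the bond to be broken with the bond to be made.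

The other two bonds that change lie in this chain. N9-C8 rises to a double bond, and C8-O3 drops to a single bond. The bonds within the ethyl group and the two methyl groups stay as drawn. No atom enters or leaves, and neither side carries a formal charge, so reactant and product are isomers.

The product is a silyl imidate. New in it are the Si2-O3 bond and the N9-C8 double bond. O3 now bears Si2 and C8, and N9 bears C8 and its methyl group.

Counted from the reactant at its lowest located minimum; in this class one molecule passes through the saddle point; all at B3LYP-D3(BJ)/def2-SVP in the gas phase, the geometries and harmonic frequencies too. The energy that vibrations keep at absolute zero, the zero-point energy, differs between starting point and saddle point: that difference is added. 15.8 kcal/mol in electronic energy, 15.0 kcal/mol with zero-point energy: a correction of -0.8 kcal/mol. 104 reactions counted for the class: a median correction of -0.5 kcal/mol, four in five between -0.8 kcal/mol and -0.3 kcal/mol. A margin of 0.3 kcal/mol around the electronic barrier less 0.5 kcal/mol took in at least four in five of these reactions: keep it for a further reaction. For this reaction the median correction gives 15.3 kcal/mol, the computed barrier 15.0 kcal/mol: a gap of 0.3 kcal/mol, inside the margin.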